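In `CC(=O)[N:9]=[S@@:6](C1CC1)[CH2:7][CH:2]=[CH2:5]>>CC(=O)[N:9]([CH2:5][CH:2]=[CH2:7])[S:6]C1CC1`, an acetyl group sits on N9 and a cyclopropyl group on S6, and S6 also bears an allyl chain through C7, with C2 as the middle carbon of that chain and C5 as its terminal methylene carbon. As drawn, from left to right, this step is a [2,3] rearrangement of an allyl sulfilimine to an N-allyl sulfenamide. The left side, `[CH2:5]=[CH:2][CH2:7][S@@:6](=[N:9]C(C)=O)C1CC1`, is a single molecule with no formal charge drawn, and its sulfur-nitrogen bond is drawn double. S6 is three-coordinate there and is drawn with a defined configuration. The right side, `[CH2:7]=[CH:2][CH2:5][N:9]([S:6]C1CC1)C(C)=O`, is also a single molecule with no formal charge drawn. Its sulfur-nitrogen bond is drawn single, and S6 is two-coordinate, with no stereo mark in the drawing. N9 is two-coordinate on the left and three-coordinate on the right. The new bond is C5-N9, which joins the terminal methylene carbon of the chain to the nitrogen bearing the acetyl group. C7-S6 breaks at the other end of the chain. Within the chain, C5-C2 drops to a single bond and C2-C7 rises to a double bond. C7, the attachment point on the left, is the terminal methylene carbon on the right, and C5 is the attachment point there. In this class one molecule becomes another; the geometries, the harmonic frequencies and the energies all come from one level, B3LYP-D3(BJ)/def2-SVP in the gas phase; both reaction energies are taken between the reactant and the product, each at its lowest located minimum, the reactant side's energy being taken off the product side's. This step's reaction energy: -28.8 kcal/mol in electronic energy, -27.7 kcal/mol with zero-point energy; the correction is +1.1 kcal/mol. Every vibration keeps some energy even at absolute zero, its zero-point energy, and the correction is the change of that energy; no molecule is gained or lost here, so the correction reflects stiffer or softer vibrations, not more or fewer of them. Over all 17,607 computed steps in which one molecule becomes another, whatever their class, none larger than 26 non-hydrogen atoms, the correction has a median of 0.0 kcal/mol, and four in five lie between -0.9 kcal/mol and +1.9 kcal/mol; where no class is known, the rule by the count of molecules adds nothing to the electronic reaction energy; keep a margin of 1.9 kcal/mol. Taken by itself, this class has 70 counted steps with a median correction of +1.1 kcal/mol, and +0.6 kcal/mol to +1.3 kcal/mol holds four in five; this step's own correction lies inside that range. Knowing the class sharpens the estimate: add 1.1 kcal/mol to the electronic reaction energy of a further step to reach the one with zero-point energy, margin 0.5 kcal/mol, that range's farthest reach from its median, which covers at least four in five of the counted steps; what the margin covers is the correction's spread, not the error of a reaction energy. Here the rule by the count of molecules leaves -28.8 kcal/mol as it stands, and the calculation gives -27.7 kcal/mol: a gap of 1.1 kcal/mol, inside that rule's margin of 1.9 kcal/mol. The class's rule on this step: -28.8 kcal/mol plus 1.1 kcal/mol gives -27.7 kcal/mol, which is the computed value to the tenth; of the two the class's rule lands nearer. Oxidised sulfur needs a larger basis than def2-SVP. With the geometries unchanged, a better level, ωB97M-V/def2-TZVP, gives this step an electronic reaction energy of -21.0 kcal/mol.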